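I start with what is drawn: `CCC[CH2:7][OH:5].C[C:3](c1ccoc1)=[O:4]>>CCC[CH:7]=[O:5].C[C@H:3](c1ccoc1)[OH:4]`. C7 bears a propyl chain, O5 and H7. O5 bears H5. C3 bears a methyl group, a furan ring and O4, drawn as a carbonyl oxygen. I follow H7 first. H7-C7 breaks and H7-C3 forms. Now H5. O5-H5 breaks and H5-O4 forms. On the drawn structures, C7-O5 rises to a double bond and C3-O4 drops to a single bond.

The step drawn here, read from left to right, is an uncatalysed transfer of two hydrogens from an alcohol to a carbonyl group.

What would one expect from these structures alone? The forecaster reasoned that no metal or acid would be there to polarize the carbonyl group. It reasoned that no base would be there to activate the hydroxyl group. The transfer should demand an awkward geometry with a carbon-hydrogen bond stretched far out. The forecaster argued that conjugation with the furan ring would make C3 weakly electrophilic. It expected that conjugation to be partly given up on the way to the saddle point, which should push the barrier up. For the overall balance, the forecaster reasoned that turning a ketone into an aldehyde would be the unfavourable direction of such an exchange. It expected the furan conjugation of the ketone to add to that cost. The step should therefore end uphill.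

Now I need numbers. Unless something else is named, barriers are counted from the separated molecules and given in electronic energy, in the gas phase, at ωB97M-V/def2-TZVP//B3LYP-D3(BJ)/def2-SVP. The calculation finds a barrier of 31.1 kcal/mol above the separated molecules, in electronic energy at ωB97M-V/def2-TZVP//B3LYP-D3(BJ)/def2-SVP in the gas phase. The blind forecast of 44.0 kcal/mol for the barrier in electronic energy above the separated molecules at ωB97M-V/def2-TZVP//B3LYP-D3(BJ)/def2-SVP in the gas phase was 12.9 kcal/mol too high.

I commit to that figure and go through the kinds of energy. Zero-point energy is the vibrational energy that a molecule keeps even at absolute zero. With that term in place, I reach a barrier of 27.8 kcal/mol above the separated molecules, in electronic energy with zero-point energy at ωB97M-V/def2-TZVP//B3LYP-D3(BJ)/def2-SVP in the gas phase. Enthalpy comes next, with a barrier of 27.2 kcal/mol above the separated molecules, in enthalpy at ωB97M-V/def2-TZVP//B3LYP-D3(BJ)/def2-SVP in the gas phase. Free energy gives me a barrier of 39.8 kcal/mol above the separated molecules, in free energy (harmonic, 1 atm) at ωB97M-V/def2-TZVP//B3LYP-D3(BJ)/def2-SVP in the gas phase. The treatment of the low modes brings me to a barrier of 41.3 kcal/mol above the separated molecules, in free energy (low modes after Grimme, 1 atm) at ωB97M-V/def2-TZVP//B3LYP-D3(BJ)/def2-SVP in the gas phase. Now the standard state. The harmonic treatment gives a barrier of 37.9 kcal/mol above the separated molecules, in free energy (harmonic, 1 M) at ωB97M-V/def2-TZVP//B3LYP-D3(BJ)/def2-SVP in the gas phase. The low-mode treatment lands me on a barrier of 39.4 kcal/mol above the separated molecules, in free energy (low modes after Grimme, 1 M) at ωB97M-V/def2-TZVP//B3LYP-D3(BJ)/def2-SVP in the gas phase.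

Where does the step lead? I find a reaction energy of 8.1 kcal/mol between the minima at the two ends of the path, in electronic energy at B3LYP-D3(BJ)/def2-SVP in the gas phase. I also note a reaction energy of 4.9 kcal/mol between the minima at the two ends of the path, in electronic energy at ωB97M-V/def2-TZVP//B3LYP-D3(BJ)/def2-SVP in the gas phase. The calculation adds a reaction energy of 5.3 kcal/mol between the separate, relaxed molecules of the two sides, in electronic energy at ωB97M-V/def2-TZVP//B3LYP-D3(BJ)/def2-SVP in the gas phase. As for the energy balance of the step, the blind forecast of 6.0 kcal/mol for the reaction energy in electronic energy between the separate, relaxed molecules of the two sides at ωB97M-V/def2-TZVP//B3LYP-D3(BJ)/def2-SVP in the gas phase was 0.7 kcal/mol too high, which counts as a hit.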